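`CC(C)[CH:7]=[C:3]=O.Fc1cc(F)cc([CH:9]=[O:8])c1`

Start with the drawing. C7 carries an isopropyl group and one hydrogen, and a double bond ties it to C3, which also holds a doubly bonded oxygen. C9 is an aldehyde carbon: one hydrogen, a double bond to O8, and a phenyl ring with two fluorine atoms on it. The reaction as drawn: `CC(C)[CH:7]=[C:3]=O.Fc1cc(F)cc([CH:9]=[O:8])c1>>CC(C)[C@H:7]1[C:3](=O)[O:8][C@H:9]1c1cc(F)cc(F)c1`. As drawn, from left to right, this step is a [2+2] cycloaddition of a ketene with a carbonyl compound to a beta-lactone. Two bonds form, C7-C9 and C3-O8. C7-C3 drops to a single bond, and C9-O8 drops to a single bond. The new ring in the product has four atoms, and the isopropyl group and the fluorinated phenyl ring stand on neighbouring ring carbons.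

The saddle point and the minima on both sides were optimised at B3LYP-D3(BJ)/def2-SVP in the gas phase. Every other level here is a single point on those geometries. So, for my notes: how high is the barrier at each level, what is the reaction energy at each, and how far does each barrier lie from the value at the level of the geometry?

Unless something else is named, an energy here is an electronic energy at B3LYP-D3(BJ)/def2-SVP in the gas phase, and a barrier is counted from the separated molecules. The calculation gives an 18.9 kcal/mol barrier in electronic energy above the separated molecules at B3LYP-D3(BJ)/def2-SVP in the gas phase. The whole step comes with a reaction energy of -31.1 kcal/mol in electronic energy between the separate, relaxed molecules of the two sides at B3LYP-D3(BJ)/def2-SVP in the gas phase.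

Now the single points, one level after another. The first has a 25.3 kcal/mol barrier in electronic energy above the separated molecules at B3LYP/def2-SVP//B3LYP-D3(BJ)/def2-SVP in the gas phase. Going from B3LYP-D3(BJ)/def2-SVP to B3LYP/def2-SVP//B3LYP-D3(BJ)/def2-SVP, in electronic energy in the gas phase, raises the barrier, counted from the separated molecules, by 6.5 kcal/mol. Between the two sides, the step has a reaction energy of -23.4 kcal/mol in electronic energy between the separate, relaxed molecules of the two sides at B3LYP/def2-SVP//B3LYP-D3(BJ)/def2-SVP in the gas phase.

Then PBE0-D3(BJ)/def2-SVP. The step now shows a 17.2 kcal/mol barrier in electronic energy above the separated molecules at PBE0-D3(BJ)/def2-SVP//B3LYP-D3(BJ)/def2-SVP in the gas phase. Going from B3LYP-D3(BJ)/def2-SVP to PBE0-D3(BJ)/def2-SVP//B3LYP-D3(BJ)/def2-SVP, in electronic energy in the gas phase, lowers the barrier, counted from the separated molecules, by 1.7 kcal/mol. For the two sides, write down a reaction energy of -39.4 kcal/mol in electronic energy between the separate, relaxed molecules of the two sides at PBE0-D3(BJ)/def2-SVP//B3LYP-D3(BJ)/def2-SVP in the gas phase.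

Next M06-2X/6-31G(d), which comes with its own basis set. This single point yields a 22.1 kcal/mol barrier in electronic energy above the separated molecules at M06-2X/6-31G(d)//B3LYP-D3(BJ)/def2-SVP in the gas phase. Going from B3LYP-D3(BJ)/def2-SVP to M06-2X/6-31G(d)//B3LYP-D3(BJ)/def2-SVP, in electronic energy in the gas phase, raises the barrier, counted from the separated molecules, by 3.2 kcal/mol. The step as a whole has a reaction energy of -36.1 kcal/mol in electronic energy between the separate, relaxed molecules of the two sides at M06-2X/6-31G(d)//B3LYP-D3(BJ)/def2-SVP in the gas phase.

The last two form a pair, one name on two basis sets. Take ωB97X-D/def2-SVP to begin with. Its single point comes to a 23.4 kcal/mol barrier in electronic energy above the separated molecules at ωB97X-D/def2-SVP//B3LYP-D3(BJ)/def2-SVP in the gas phase. Going from B3LYP-D3(BJ)/def2-SVP to ωB97X-D/def2-SVP//B3LYP-D3(BJ)/def2-SVP, in electronic energy in the gas phase, raises the barrier, counted from the separated molecules, by 4.5 kcal/mol. Across the step, note a reaction energy of -37.6 kcal/mol in electronic energy between the separate, relaxed molecules of the two sides at ωB97X-D/def2-SVP//B3LYP-D3(BJ)/def2-SVP in the gas phase.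

Now ωB97X-D/def2-TZVP. The entry for the saddle point is a 25.7 kcal/mol barrier in electronic energy above the separated molecules at ωB97X-D/def2-TZVP//B3LYP-D3(BJ)/def2-SVP in the gas phase. Going from B3LYP-D3(BJ)/def2-SVP to ωB97X-D/def2-TZVP//B3LYP-D3(BJ)/def2-SVP, in electronic energy in the gas phase, raises the barrier, counted from the separated molecules, by 6.9 kcal/mol. The two sides close the list with a reaction energy of -32.0 kcal/mol in electronic energy between the separate, relaxed molecules of the two sides at ωB97X-D/def2-TZVP//B3LYP-D3(BJ)/def2-SVP in the gas phase.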